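In `C[N:4]=[N+:1]=[N-:3].Brc1ccc([C:7]#[CH:9])cc1>>C[n:4]1[n:1][n:3][c:7](-c2ccc(Br)cc2)[cH:9]1`, the left side holds two molecules. The azide has a methyl group on N4, a formal positive charge on the central N1 and a formal negative charge on the terminal N3, which bears no substituent. The alkyne joins C7 and C9 by a triple bond; C9 carries a hydrogen, and C7 carries a benzene ring with a bromine at the para position. On the right side, these five atoms stand in one ring, in the sequence N4, N1, N3, C7, C9, with the methyl group still on N4 and the bromine-bearing benzene ring still on C7. Two bonds form, N4-C9 and N3-C7. The step drawn here, read from left to right, is a 1,3-dipolar cycloaddition of an azide to an alkyne. The saddle point and the minima on both sides were optimised at B3LYP-D3(BJ)/def2-SVP, and at the saddle point the reacting atoms form a ring of five atoms. Every other level in this account is a single point on those geometries.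

How high is the barrier of this step at the level that found the geometry? What value does each other level give for the same saddle point, and what energy does each give between the two sides? How far does each barrier stand from the first value? Energies are given in electronic energy at B3LYP-D3(BJ)/def2-SVP in the gas phase and a barrier is counted from the separated molecules, unless something else is named.

The step has a barrier of 14.7 kcal/mol at B3LYP-D3(BJ)/def2-SVP in the gas phase, in electronic energy, above the separated molecules. The series continues with a barrier of 19.2 kcal/mol at B3LYP/6-31G(d)//B3LYP-D3(BJ)/def2-SVP in the gas phase, in electronic energy, above the separated molecules. Next comes a barrier of 13.9 kcal/mol at B3LYP-D3(BJ)/6-31G(d)//B3LYP-D3(BJ)/def2-SVP in the gas phase, in electronic energy, above the separated molecules. The fourth entry is a barrier of 18.3 kcal/mol at M06-2X/6-31G(d)//B3LYP-D3(BJ)/def2-SVP in the gas phase, in electronic energy, above the separated molecules. The fifth entry is a barrier of 22.6 kcal/mol at M06-2X/def2-TZVP//B3LYP-D3(BJ)/def2-SVP in the gas phase, in electronic energy, above the separated molecules. The series closes with a barrier of 18.5 kcal/mol at ωB97X-D/def2-SVP//B3LYP-D3(BJ)/def2-SVP in the gas phase, in electronic energy, above the separated molecules.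

Now the energy between the two sides of the step, with the levels in the same order. The series opens with a -76.2 kcal/mol reaction energy at B3LYP-D3(BJ)/def2-SVP in the gas phase, in electronic energy, between the separate, relaxed molecules of the two sides. It continues with a -71.8 kcal/mol reaction energy at B3LYP/6-31G(d)//B3LYP-D3(BJ)/def2-SVP in the gas phase, in electronic energy, between the separate, relaxed molecules of the two sides. Next comes a -77.1 kcal/mol reaction energy at B3LYP-D3(BJ)/6-31G(d)//B3LYP-D3(BJ)/def2-SVP in the gas phase, in electronic energy, between the separate, relaxed molecules of the two sides. The fourth entry is a -81.5 kcal/mol reaction energy at M06-2X/6-31G(d)//B3LYP-D3(BJ)/def2-SVP in the gas phase, in electronic energy, between the separate, relaxed molecules of the two sides. The fifth entry is a -73.1 kcal/mol reaction energy at M06-2X/def2-TZVP//B3LYP-D3(BJ)/def2-SVP in the gas phase, in electronic energy, between the separate, relaxed molecules of the two sides. The series closes with a -83.3 kcal/mol reaction energy at ωB97X-D/def2-SVP//B3LYP-D3(BJ)/def2-SVP in the gas phase, in electronic energy, between the separate, relaxed molecules of the two sides.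

The barriers can now be set against the first value, one level at a time. For the second entry of the series, with B3LYP-D3(BJ)/def2-SVP as the reference, B3LYP/6-31G(d)//B3LYP-D3(BJ)/def2-SVP gives a barrier, counted from the separated molecules, that is 4.5 kcal/mol higher, in electronic energy in the gas phase. For the third entry, with B3LYP-D3(BJ)/def2-SVP as the reference, B3LYP-D3(BJ)/6-31G(d)//B3LYP-D3(BJ)/def2-SVP moves the barrier, counted from the separated molecules, by no more than 0.8 kcal/mol, in electronic energy in the gas phase: the two values count as about the same. For the fourth entry, with B3LYP-D3(BJ)/def2-SVP as the reference, M06-2X/6-31G(d)//B3LYP-D3(BJ)/def2-SVP gives a barrier, counted from the separated molecules, that is 3.6 kcal/mol higher, in electronic energy in the gas phase. For the fifth entry, with B3LYP-D3(BJ)/def2-SVP as the reference, M06-2X/def2-TZVP//B3LYP-D3(BJ)/def2-SVP gives a barrier, counted from the separated molecules, that is 7.9 kcal/mol higher, in electronic energy in the gas phase. For the closing entry, with B3LYP-D3(BJ)/def2-SVP as the reference, ωB97X-D/def2-SVP//B3LYP-D3(BJ)/def2-SVP gives a barrier, counted from the separated molecules, that is 3.8 kcal/mol higher, in electronic energy in the gas phase.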